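Which bonds have to be made and broken in `COC(=O)[C:7](C#N)=[N+:9]=[N-:1].FC(F)(F)[C:8]#[CH:3]>>COC(=O)[C@@:7]1(C#N)[N:9]=[N:1][CH:3]=[C:8]1C(F)(F)F`, and what separates the two sides of this step? The step drawn here, read from left to right, is a 1,3-dipolar cycloaddition of a diazo compound to an alkyne.

C7-C8 and N1-C3 have to be made, and these are the two new bonds of the step; no pair of atoms joined on the left is parted on the right. C7-N9, drawn double in the diazo unit, drops to a single bond. C8-C3, the triple bond of the alkyne, drops to a double bond.

The left side holds two molecules. One is `COC(=O)[C:7](C#N)=[N+:9]=[N-:1]`, a diazo compound in which C7 stands at the end of the chain C7, N9, N1. N9 carries the formal positive charge, and N1, the terminal nitrogen, carries the formal negative charge. C7 bears the methyl ester group and the cyano group. The other is `[CH:3]#[C:8]C(F)(F)F`, a terminal alkyne: C3 is its end carbon, with one hydrogen, and C8 bears the trifluoromethyl group. The right side holds one molecule, `COC(=O)[C@@:7]1(C#N)[N:9]=[N:1][CH:3]=[C:8]1C(F)(F)F`, with a ring of five atoms: C7, N9, N1, C3 and C8. It has no formal charges. Of the two possible pairings of the ends, the drawing joins the diazo carbon to the alkyne carbon with the trifluoromethyl group, and the terminal nitrogen to the alkyne end carbon. In the product C7 is a stereocentre, drawn as one enantiomer.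

For both reaction energies the reactant side's energy is taken off the product side's: a difference between the separate, relaxed molecules of the two sides; everything here is at B3LYP-D3(BJ)/def2-SVP in the gas phase, the geometries and harmonic frequencies too; throughout this class two molecules become one; free energies are for ideal gases at 298.15 K, each species at 1 atm. This step's reaction energy is -42.1 kcal/mol in electronic energy and -25.8 kcal/mol in free energy: a correction of +16.3 kcal/mol. By itself the entropy term is +13.6 kcal/mol: of two molecules' translation and rotation only one molecule's is left in the product; zero-point energy and thermal enthalpy make up the other +2.7 kcal/mol of the correction. Leaving the class aside and counting all 22,021 computed steps in which two molecules become one, none larger than 28 non-hydrogen atoms, the corrections have their median at +18.1 kcal/mol; +16.1 kcal/mol to +19.7 kcal/mol holds four in five; where no class is known, add 18.1 kcal/mol to the electronic reaction energy and keep a margin of 2.0 kcal/mol. That margin comes from the classes counted, most of them cycloadditions, and does not hold for every class: many steps that join two molecules add only about 15 kcal/mol. In this class by itself 479 steps are counted: a median correction of +17.6 kcal/mol, with four in five from +15.8 kcal/mol to +19.3 kcal/mol; the step told here stands inside that range. For a further step of the class: add 17.6 kcal/mol to its electronic reaction energy to obtain the one in free energy; margin 1.8 kcal/mol, as far as that range reaches from the median; both margins are on the correction between the two kinds of energy, neither on the level's own error. For this step the count of molecules alone leads to -24.0 kcal/mol, the calculation to -25.8 kcal/mol: a gap of 1.8 kcal/mol, inside the count's margin of 2.0 kcal/mol. With the class known, -42.1 kcal/mol plus 17.6 kcal/mol comes to -24.5 kcal/mol, which leaves 1.3 kcal/mol to the computed -25.8 kcal/mol, inside the class's margin of 1.8 kcal/mol; the nearer estimate is the class's.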